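In `C[C:4]#[N+:8][CH2-:5]` a methyl group sits on C4 and N8 stands between C4 and the methylene end C5, while in `C[C:3]#[C:6]c1ccccc1F` C3 carries a methyl group and C6 carries a benzene ring with a fluorine beside the point of attachment. The product as drawn is `C[C:4]1=[N:8][CH2:5][C:3](C)=[C:6]1c1ccccc1F`. As drawn, from left to right, this step is a 1,3-dipolar cycloaddition of a nitrile ylide to an alkyne. C4-C6 and C5-C3 are the bonds that form. The drawn product has a ring of five members.

The forecaster judged the ylide a highly reactive partner. The forecaster reasoned that the methyl groups on both partners and the internal alkyne would add some cost to the barrier. The forecaster reasoned that two pi bonds would become two sigma bonds and that a high-energy dipole would be quenched. It expected the product to keep two conjugated double bonds, and the step should run downhill.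

For the energies that follow, the level is ωB97M-V/def2-TZVP//B3LYP-D3(BJ)/def2-SVP in the gas phase and the energies are given in electronic energy, unless something else is named; a barrier is counted from the separated molecules. The calculation finds an 8.4 kcal/mol barrier in electronic energy above the separated molecules at ωB97M-V/def2-TZVP//B3LYP-D3(BJ)/def2-SVP in the gas phase. The blind forecast of 11.0 kcal/mol for the barrier in electronic energy above the separated molecules at ωB97M-V/def2-TZVP//B3LYP-D3(BJ)/def2-SVP in the gas phase was 2.6 kcal/mol too high.

That figure is one of several for the same saddle point. Zero-point vibrations bring a 9.3 kcal/mol barrier in electronic energy with zero-point energy above the separated molecules at ωB97M-V/def2-TZVP//B3LYP-D3(BJ)/def2-SVP in the gas phase. The enthalpy gives an 8.9 kcal/mol barrier in enthalpy above the separated molecules at ωB97M-V/def2-TZVP//B3LYP-D3(BJ)/def2-SVP in the gas phase. Free energy comes as a 21.9 kcal/mol barrier in free energy (harmonic, 1 atm) above the separated molecules at ωB97M-V/def2-TZVP//B3LYP-D3(BJ)/def2-SVP in the gas phase. The treatment of low modes after Grimme gives each vibration an entropy between that of a harmonic oscillator and that of a free rotor, closer to the rotor the softer the vibration, while zero-point energy and enthalpy stay harmonic. With that treatment the saddle point has a 22.4 kcal/mol barrier in free energy (low modes after Grimme, 1 atm) above the separated molecules at ωB97M-V/def2-TZVP//B3LYP-D3(BJ)/def2-SVP in the gas phase. The change of standard state yields a 20.0 kcal/mol barrier in free energy (harmonic, 1 M) above the separated molecules at ωB97M-V/def2-TZVP//B3LYP-D3(BJ)/def2-SVP in the gas phase in the harmonic treatment. The same change under the Grimme treatment brings a 20.5 kcal/mol barrier in free energy (low modes after Grimme, 1 M) above the separated molecules at ωB97M-V/def2-TZVP//B3LYP-D3(BJ)/def2-SVP in the gas phase.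

The survey of levels returns to electronic energy: on the geometries optimised at B3LYP-D3(BJ)/def2-SVP, the saddle point's and those of the minima on both sides, the barrier in electronic energy above the separated molecules in the gas phase comes to 5.2 kcal/mol at B3LYP-D3(BJ)/def2-SVP, 4.0 kcal/mol at B3LYP-D3(BJ)/6-31G(d), 4.3 kcal/mol at PBE0-D3(BJ)/def2-SVP, 10.1 kcal/mol at ωB97X-D/def2-TZVP and 8.4 kcal/mol at ωB97M-V/def2-TZVP. Taken one at a time, set against B3LYP-D3(BJ)/def2-SVP, B3LYP-D3(BJ)/6-31G(d)//B3LYP-D3(BJ)/def2-SVP lowers the barrier, counted from the separated molecules, by 1.2 kcal/mol, both in electronic energy in the gas phase. Next, set against B3LYP-D3(BJ)/def2-SVP, PBE0-D3(BJ)/def2-SVP//B3LYP-D3(BJ)/def2-SVP moves the barrier, counted from the separated molecules, by 0.9 kcal/mol, which counts as about the same, both in electronic energy in the gas phase. The third comparison runs the same way: set against B3LYP-D3(BJ)/def2-SVP, ωB97X-D/def2-TZVP//B3LYP-D3(BJ)/def2-SVP raises the barrier, counted from the separated molecules, by 4.9 kcal/mol, both in electronic energy in the gas phase.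

Solvent shifts come at the end of the survey. Going from the gas phase to a conductor-like polarizable continuum model of acetonitrile at B3LYP-D3(BJ)/def2-SVP, in electronic energy, raises the barrier, counted from the separated molecules, by 1.9 kcal/mol. In the second model of that solvent, going from the gas phase to the SMD (solvation model based on density) continuum model of acetonitrile at B3LYP-D3(BJ)/def2-SVP, in electronic energy, raises the barrier, counted from the separated molecules, by 2.4 kcal/mol. For a second solvent, going from the gas phase to a conductor-like polarizable continuum model of toluene at B3LYP-D3(BJ)/def2-SVP, in electronic energy, raises the barrier, counted from the separated molecules, by 1.1 kcal/mol. With its other model, going from the gas phase to the SMD (solvation model based on density) continuum model of toluene at B3LYP-D3(BJ)/def2-SVP, in electronic energy, raises the barrier, counted from the separated molecules, by 2.0 kcal/mol.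

The path ends at the product. The step has a -91.4 kcal/mol reaction energy in electronic energy between the minima at the two ends of the path at ωB97M-V/def2-TZVP//B3LYP-D3(BJ)/def2-SVP in the gas phase. It also has a -84.6 kcal/mol reaction energy in electronic energy between the minima at the two ends of the path at B3LYP-D3(BJ)/def2-SVP in the gas phase. The separated molecules give a -95.9 kcal/mol reaction energy in electronic energy between the separate, relaxed molecules of the two sides at ωB97M-V/def2-TZVP//B3LYP-D3(BJ)/def2-SVP in the gas phase. The blind forecast of -62.0 kcal/mol for the reaction energy in electronic energy between the separate, relaxed molecules of the two sides at ωB97M-V/def2-TZVP//B3LYP-D3(BJ)/def2-SVP in the gas phase was 33.9 kcal/mol too high.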